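In `N#Cc1cccc([C@@H:9]2[CH2:4][C:3](=O)[O:6]2)c1` the reacting atoms make up a four-membered ring. C9 carries the aryl group, whose cyano substituent stands meta to the point of attachment, and C9 is bonded on one side to the ring oxygen O6 and on the other to the methylene carbon C4. C4 is joined to the carbonyl carbon C3, and C3 is joined to O6, which completes the lactone. The products are the aldehyde `N#Cc1cccc([CH:9]=[O:6])c1` and `[CH2:4]=[C:3]=O`. Reading one side against the other, C4-C9 breaks and O6-C3 breaks. C9-O6 rises to a double bond and becomes the carbonyl of the aldehyde, and C4-C3 rises to a double bond in the second fragment. The whole change is written as `N#Cc1cccc([C@@H:9]2[CH2:4][C:3](=O)[O:6]2)c1>>N#Cc1cccc([CH:9]=[O:6])c1.O=[C:3]=[CH2:4]`.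

The saddle point of this step, and the minima on both sides of it, were optimised at B3LYP-D3(BJ)/def2-SVP in the gas phase. Every other level discussed below is a single point on those geometries. Two questions are then open. How far does the barrier of this one step depend on the level at which the energy is evaluated? And what part does the dispersion term have in it?

As to conventions, what follows is electronic energy at B3LYP-D3(BJ)/def2-SVP in the gas phase wherever nothing else is named, with each barrier counted from the reactant at its lowest located minimum.

The shifts come before the absolute values. With the dispersion term left aside and the basis set kept, the first comparison is this: at B3LYP-D3(BJ)/def2-SVP, in electronic energy, the D3(BJ) dispersion term moves the barrier, counted from the reactant at its lowest located minimum, by 0.1 kcal/mol, which counts as about the same. Going on to the second basis set, again free of the dispersion term, set against B3LYP-D3(BJ)/def2-SVP, B3LYP/6-31G(d)//B3LYP-D3(BJ)/def2-SVP moves the barrier, counted from the reactant at its lowest located minimum, by 0.5 kcal/mol, which counts as about the same, both in electronic energy in the gas phase. With the dispersion term restored in that basis set, set against B3LYP-D3(BJ)/def2-SVP, B3LYP-D3(BJ)/6-31G(d)//B3LYP-D3(BJ)/def2-SVP moves the barrier, counted from the reactant at its lowest located minimum, by 0.4 kcal/mol, which counts as about the same, both in electronic energy in the gas phase. The remaining two levels keep the basis set of the geometry. For one of them, set against B3LYP-D3(BJ)/def2-SVP, PBE0-D3(BJ)/def2-SVP//B3LYP-D3(BJ)/def2-SVP raises the barrier, counted from the reactant at its lowest located minimum, by 6.5 kcal/mol, both in electronic energy in the gas phase. For the other, set against B3LYP-D3(BJ)/def2-SVP, ωB97X-D/def2-SVP//B3LYP-D3(BJ)/def2-SVP raises the barrier, counted from the reactant at its lowest located minimum, by 10.3 kcal/mol, both in electronic energy in the gas phase.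

What these shifts show concerns this saddle point and these levels alone; which value stands closest to the true barrier is left open by the calculations.

The barriers themselves can now be set side by side for the cleavage of the lactone ring: on the geometries optimised at B3LYP-D3(BJ)/def2-SVP, the saddle point's and those of the minima on both sides, the barrier in electronic energy above the reactant at its lowest located minimum in the gas phase comes to 47.2 kcal/mol at B3LYP-D3(BJ)/def2-SVP, 47.7 kcal/mol at B3LYP/6-31G(d), 47.3 kcal/mol at B3LYP/def2-SVP, 47.7 kcal/mol at B3LYP-D3(BJ)/6-31G(d), 53.8 kcal/mol at PBE0-D3(BJ)/def2-SVP and 57.6 kcal/mol at ωB97X-D/def2-SVP.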